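In `C[N:2]([SiH3:7])[C:9](c1c(F)c(F)c(F)c(F)c1F)=[O:1]>>C/[N:2]=[C:9](\c1c(F)c(F)c(F)c(F)c1F)[O:1][SiH3:7]`, with Si7-O1 to be made and Si7-N2 to be broken, what does each reacting atom bear on either side of the arrow?

The step drawn here, read from left to right, is a 1,3-shift of a silyl group from nitrogen to oxygen.

Si7-O1 forms and Si7-N2 breaks; these are the two bonds that are made and broken outright. Two further bonds change their order in the same step: N2-C9 rises to a double bond and C9-O1 drops to a single bond. All four bonds lie among the same four atoms, O1, N2, C9 and Si7.

The reactant is a neutral tertiary amide. C9 is its carbonyl carbon: it carries O1 through a double bond, N2 through a single bond, and a ring of six carbon atoms through a single bond to one ring carbon. Each of the other five ring carbons bears one fluorine atom. N2 carries three groups: C9, a methyl group and the silyl group, whose silicon is Si7. Si7 bears three hydrogen atoms and N2. O1 has C9 as its one neighbour.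

The product is an isomer of the reactant, again neutral, with no charge drawn on any atom. New in it are the link from Si7 to O1 and the double bond between N2 and C9: O1 now bears C9 and Si7, N2 bears C9 and the methyl group, C9 bears N2, O1 and the fluorinated ring, and Si7 bears O1 and its three hydrogen atoms.

B3LYP-D3(BJ)/def2-SVP, gas phase, for energies, geometries and harmonic frequencies alike; in this class one molecule passes through the saddle point, and both barriers count from the reactant at its lowest located minimum. The energy that vibrations keep at absolute zero, the zero-point energy, differs between starting point and saddle point: that difference is added. 14.9 kcal/mol in electronic energy, 14.5 kcal/mol with zero-point energy: a correction of -0.4 kcal/mol. 104 reactions counted for the class: a median correction of -0.5 kcal/mol, four in five between -0.8 kcal/mol and -0.3 kcal/mol. Among these reactions a correction of -0.5 kcal/mol brought the electronic barrier to the one with zero-point energy, within a margin of 0.3 kcal/mol, in at least four cases in five. 14.9 kcal/mol less 0.5 kcal/mol leaves 14.4 kcal/mol; computed: 14.5 kcal/mol; the gap, 0.1 kcal/mol, lies inside the margin.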